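Question: how does the open chain `C[C:1](C)=[N:9]/[CH:8]=[C:2](\C)N` close to the four-membered ring `C[C:1]1(C)[N:9]=[CH:8][C:2]1(C)N`, where on the path does the transition state lie, and how high is the barrier?

Start with what the drawn structures show. C1 carries two methyl groups and is joined to N9 by a double bond. N9 is singly bonded to C8, which bears one hydrogen. C8 is joined by a double bond to C2, and C2 carries a methyl group and an amino group. The two double bonds therefore sit next to each other along a chain of four atoms, with C1 and C2 as its ends. In the product C2-C1 is a new bond, and the ring consists of C1, N9, C8 and C2. C1-N9 drops to a single bond. C2-C8 drops to a single bond. C8-N9 rises to a double bond. The reacting atoms at the transition state form a ring of four atoms.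

From these structures the forecaster reasoned that only the pi system reorganizes while a single sigma bond is made. It therefore expected one transition state and a path without a break in it. The forecaster argued that the amino group on C2 would stabilize the open chain by conjugation, and that this help would be lost as the chain ends pyramidalize. It reasoned that ring closure would cost energy overall, so that the transition state should already look like the ring. The forecaster held that the chain ends would overlap poorly for a long part of the closing motion, so the barrier should be high.

Now follow the path. Two conventions are needed: what follows is electronic energy at B3LYP-D3(BJ)/def2-SVP in the gas phase wherever nothing else is named, with each barrier counted from the minimum at the reactant end of the path, and the bond orders are of Wiberg's kind, in the IAO basis.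

The thing to look at on the climb is the distance between the chain ends: at 25% of the stretch of the path in which the bonds change the electronic energy at B3LYP-D3(BJ)/def2-SVP in the gas phase is 36.6 kcal/mol above the minimum at the reactant end of the path, with C2-C1 at 2.37 Å (bond order 0.23).

Where is the top? In the calculation, the transition state comes at 44% of the stretch of the path in which the bonds change. The climb comes out as a 40.0 kcal/mol barrier in electronic energy above the minimum at the reactant end of the path at B3LYP-D3(BJ)/def2-SVP in the gas phase. A second level, applied to the same geometries, gives a 39.6 kcal/mol barrier in electronic energy above the minimum at the reactant end of the path at ωB97M-V/def2-TZVP//B3LYP-D3(BJ)/def2-SVP in the gas phase.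

How far has the new bond come near the top? The calculation gives that C2-C1 is half changed at 48% of the stretch of the path in which the bonds change.

Beyond the top, look at the same pair of atoms again: at 77% of the stretch of the path in which the bonds change the electronic energy at B3LYP-D3(BJ)/def2-SVP in the gas phase is 30.2 kcal/mol above the minimum at the reactant end of the path, with C2-C1 at 1.87 Å (bond order 0.75).

Now the three guesses. On the height: the blind forecast of 39.0 kcal/mol for the barrier in electronic energy above the minimum at the reactant end of the path at B3LYP-D3(BJ)/def2-SVP in the gas phase came out 1.0 kcal/mol too low, which counts as a hit. On the place of the top: the blind forecast that the transition state would be late does not hold: judged by how far the bond changes have come, the transition state is central. On the course of the path: the forecast that the path would run in one stage holds: the path runs in one stage.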